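The ethyl member: `CC[C:4]#[N+:2][CH2-:7].C1C[CH:1]=[CH:3]O1>>CC[C:4]1=[N:2][CH2:7][C@H:1]2CCO[C@@H:3]12`. The hydrogen member: `[CH:4]#[N+:2][CH2-:7].C1C[CH:1]=[CH:3]O1>>C1C[C@@H:1]2[CH2:7][N:2]=[CH:4][C@@H:3]2O1`. Each of the two reactions drawn here, read from left to right, is a 1,3-dipolar cycloaddition of a nitrile ylide to an alkene.

Same in both: the alkene, a five-membered ring of four carbons and one oxygen with one carbon-carbon double bond. In that ring C3 sits directly on the oxygen, and C1 sits on a ring methylene carbon. Also the same: the ylide's chain of three atoms, C4, N2 and C7, with N2 in the middle. N2 has a formal plus charge, C7 is a methylene carbon with a formal minus charge, and a triple bond lies on the C4 side of N2. Two new bonds form: C4-C3 and C7-C1. So C4 ends up on the alkene carbon that bears the oxygen, and C7 on the other alkene carbon. No bond breaks as drawn; C3-C1 drops to a single bond, and the ylide's triple bond ends up as a double bond.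

The one change is the group on C4: an ethyl group in the ethyl member, a plain hydrogen in the hydrogen member. That group sits directly on a reacting atom, one that gains a bond. Each product has two fused five-membered rings sharing a carbon-carbon bond, one ring holding the oxygen and the other the nitrogen, with a carbon-nitrogen double bond in the nitrogen ring. C4 keeps its group in the product.

The kind of energy and the level stay the same throughout: electronic energy, at B3LYP-D3(BJ)/def2-SVP; one set of geometries, from the gas phase, serves both media; a barrier means, for both members, the height above the separated molecules; which barrier is the lower is said only for gaps over 1.0 kcal/mol. In the gas phase the calculation gives 5.2 kcal/mol for the ethyl member and 6.8 kcal/mol for the hydrogen member, a gap of 1.6 kcal/mol with the ethyl member as the lower. The ethyl member's barrier stands at 6.3 kcal/mol and the hydrogen member's at 8.0 kcal/mol in a conductor-like polarizable continuum model of toluene, a gap of 1.7 kcal/mol with the ethyl member as the lower. The ethyl member's barrier moves by +1.1 kcal/mol from the gas phase to the conductor-like model of toluene, the hydrogen member's by +1.2 kcal/mol; the gap, the hydrogen member's barrier less the ethyl member's, goes from +1.6 kcal/mol to +1.7 kcal/mol: a move of 0.1 kcal/mol. Over 128 counted pairs, made of 130 reactions of this class, by size, the median move is 1.1 kcal/mol for a barrier and 0.3 kcal/mol for a gap, and eight gaps of ten move by 0.5 kcal/mol or less; the order that is called in the gas phase, in 94 pairs, stands in the conductor-like model of toluene in 92, is turned round in none and is too close to call in 2; this pair is one of those counted. Where a further pair of the class comes in, the estimate of the gap in the conductor-like model of toluene is the gap in the gas phase, to within 0.5 kcal/mol in eight cases of ten; a single barrier is another matter: its median move, 1.1 kcal/mol, is at least twice the gap's, 0.3 kcal/mol; what is counted is what the change of medium does to a pair's gap, not the error of the continuum model. This pair's gap moves by 0.1 kcal/mol, within the allowance of 0.5 kcal/mol; and the order stands: the lower barrier is the ethyl member's in the gas phase and in the conductor-like model of toluene.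

How often such an estimate holds was counted on some computed cases of the class; for further cases it may hold less often.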